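`Clc1ccc(-c2ccc[n:9][c:3]2[N:5]=[N+:4]=[N-:7])cc1`

The bonds to be made and broken lie among N9, N7, N4, N5 and C3 in this reaction: `Clc1ccc(-c2ccc[n:9][c:3]2[N:5]=[N+:4]=[N-:7])cc1>>Clc1ccc(-c2ccc[n:9]3[n:7][n:4][n:5][c:3]23)cc1`. As drawn, from left to right, this step is an azide-tetrazole ring closure.

Which bond is new? N9-N7 forms, joining the ring nitrogen of the reactant to the terminal nitrogen of the azide group.

What is the reactant? It is a pyridine ring with N9 as its nitrogen. C3 is a ring carbon bonded to N9, and it carries the azide group through N5, with the chain running N5, N4, N7. N4 bears a formal positive charge and N7 a formal negative one.

What sits at the reacting atoms beyond that chain? The ring neighbour of C3 on the side away from N9 carries a chlorophenyl group, with the chlorine para to the link with the pyridine ring. The ring neighbour of N9 on its other side is a carbon bearing hydrogen, and N9 itself carries no substituent.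

What is the product? It is a fused bicycle with no formal charges as drawn. A five-membered ring of N9, N7, N4, N5 and C3, with four nitrogens and one carbon, shares the atoms N9 and C3 with the six-membered ring. N9 has three bonds to ring neighbours here, and C3-N5 gains double-bond character.

As its zero a barrier has the reactant at its lowest located minimum; nothing was optimised in a solvent model: the gas-phase geometries are kept, and the energy in such a model is computed on them as they are; all barriers rest on electronic energies from B3LYP-D3(BJ)/def2-SVP. This step's barrier is 19.4 kcal/mol in the gas phase and 19.1 kcal/mol in a conductor-like polarizable continuum model of toluene: a change of -0.3 kcal/mol. Looking at all 414 counted steps of this class, eight of ten shifts lie from -0.9 kcal/mol to -0.2 kcal/mol, around a median of -0.6 kcal/mol; this step is one of the counted; it lies within that span. Where a further step of this class comes in, the estimate of the barrier in the conductor-like model of toluene is the value in the gas phase less 0.6 kcal/mol; the margin that goes with the estimate is 0.4 kcal/mol, the span's greatest distance from the median; such a margin leaves the continuum model's own error aside; more than half of the median shift is margin here (0.4 kcal/mol of 0.6 kcal/mol): the direction carries to a further step, the size much less so. Carried out on this step, the rule gives 19.4 kcal/mol less 0.6 kcal/mol, that is 18.8 kcal/mol; the calculation in the conductor-like model of toluene gives 19.1 kcal/mol, a distance of 0.3 kcal/mol, inside the margin; the barrier in the gas phase, left as it is, lies just as far from the value computed in the conductor-like model of toluene, 0.3 kcal/mol.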